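`COc1ccccc1[CH2:6][CH2:2][O:8][C:3](SC)=[S:5]>>COc1ccccc1[CH:6]=[CH2:2].CS[C:3](=[O:8])[SH:5]`

`CS[C:3](=[S:5])[O:8][CH2:2][CH2:6]CC#N>>CS[C:3]([SH:5])=[O:8].N#CC[CH:6]=[CH2:2]`

The pair shown is made of two reactions of a single class: each time, from left to right as drawn, a Chugaev elimination.

Both reactions share the same reacting core. The left-hand side is one molecule, in which O8 joins the methylene carbon C2 to C3, C3 bears a methylthio group and a doubly bonded S5, and C2 is bonded to C6, which carries H6. The right-hand side is two molecules, and one of them is common to both reactions: C3 with its methylthio group, doubly bonded to O8 and singly bonded to S5, which now carries the former H6. The other molecule is an alkene whose two doubly bonded carbons are C2 and C6. The H6-S5 bond forms, the H6-C6 bond breaks and the C2-O8 bond breaks. As drawn, C6-C2 rises to a double bond, O8-C3 rises to a double bond and C3-S5 drops to a single bond. The one group that is changed stands on C6, an atom whose bonds change, and it stands there on both sides. In the 2-methoxyphenyl member a benzene ring is bonded directly to C6, and the methoxy group sits on the ring carbon adjacent to the point of attachment. In the cyanomethyl member C6 bears a methylene carbon, and the cyano group is bonded to that methylene carbon.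

The reaction energies compared come from the single level B3LYP-D3(BJ)/def2-SVP, for the gas phase; reaction energies are ranked with their signs, the more negative being the lower, and not ranked at 1.0 kcal/mol or less apart; one definition serves both members: right-hand side less left-hand side, taken between the separate, relaxed molecules of the two sides; neither kind of energy has structures of its own: structures and harmonic frequencies are those of B3LYP-D3(BJ)/def2-SVP; in the free energies the temperature is 298.15 K and each molecule is an ideal gas at 1 atm; both reactions split one molecule into two; the entropy gained with the new free motion enters only the free energy, with a minus sign.

The reaction energies in electronic energy are 15.2 kcal/mol (the 2-methoxyphenyl member) and 16.0 kcal/mol (the cyanomethyl member); neither is named as the lower, since 0.8 kcal/mol is too close to call.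

In free energy the reaction energy of the 2-methoxyphenyl member is -3.6 kcal/mol and that of the cyanomethyl member -2.4 kcal/mol; the two differ by 1.2 kcal/mol, with the 2-methoxyphenyl member the lower.

On paper, the cyanomethyl member's reaction forwards and the 2-methoxyphenyl member's backwards add up to an exchange, whose energy is the cyanomethyl member's reaction energy less the 2-methoxyphenyl member's.

As the kind of energy changes, the 2-methoxyphenyl member's reaction energy shifts by -18.8 kcal/mol, the cyanomethyl member's by -18.4 kcal/mol: the difference goes from +0.8 kcal/mol to +1.2 kcal/mol, a change of 0.4 kcal/mol.

In this class, where 75 pairs of 92 reactions are counted, one reaction energy shifts by 18.4 kcal/mol and a pair's difference by 0.6 kcal/mol (median sizes); in eight pairs out of ten the difference changes by 0.9 kcal/mol at most; of 61 pairs with a lower member in electronic energy, that member is still the lower in free energy in 57, the other one in none, and the call is too close in 4; this pair is one of the pairs counted for the class.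

If a further pair from the class is to be judged, no correction is applied: the difference in electronic energy is taken over in free energy, and eight times out of ten that misses by 0.9 kcal/mol or less; the lower member stays the lower in 57 of 61 pairs that can be ranked; single reaction energies are shifted at least twice as much, 18.4 kcal/mol against 0.6 kcal/mol in the median; agreement between the two settings is counted; the accuracy of the harmonic treatment is a separate matter.

The rule, applied to this pair, misses by 0.4 kcal/mol, within the 0.9 kcal/mol allowed; no ranking can be given in electronic energy; in free energy the 2-methoxyphenyl member is the lower.

How often such an estimate holds was counted on some computed cases of the class; for further cases it may hold less often.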